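I start with the drawing: `COC(=O)[C:2]1=[CH:1][CH:4]=[CH:3][C@H:8]1[SiH3:6]>>COC(=O)[C@:2]1([SiH3:6])[CH:1]=[CH:4][CH:3]=[CH:8]1`. Si6-C2 is the new bond, and Si6-C8 breaks. The silyl group leaves C8 and lands on C2, its ring neighbour, which carries the ester group. Around the ring the double bonds change places. C2-C1 drops to a single bond and C4-C3 drops to a single bond. C8-C3 rises to a double bond and C1-C4 rises to a double bond. The ring has five atoms on both sides of the arrow. As drawn, from left to right, this step is a [1,5]-sigmatropic shift of a silyl group around a cyclopentadiene ring. One molecule goes in and one comes out, so I have one saddle point between two minima to deal with.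

I write down what is open. How high is the barrier? Which number earns that name, given that one saddle point can be quoted in several kinds of energy? From where do I count? And where does the step lead?

I need a convention now: the level is ωB97M-V/def2-TZVP//B3LYP-D3(BJ)/def2-SVP in the gas phase and the energies are given in electronic energy, unless something else is named; a barrier is counted from the reactant at its lowest located minimum. The calculation puts the shift at a 13.5 kcal/mol barrier in electronic energy above the reactant at its lowest located minimum at ωB97M-V/def2-TZVP//B3LYP-D3(BJ)/def2-SVP in the gas phase. I fix that as my reference and take the kinds of energy one at a time.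

Zero-point energy is the next term to bring in. I now write down a 13.4 kcal/mol barrier in electronic energy with zero-point energy above the reactant at its lowest located minimum at ωB97M-V/def2-TZVP//B3LYP-D3(BJ)/def2-SVP in the gas phase. Enthalpy comes next, and I note a 13.0 kcal/mol barrier in enthalpy above the reactant at its lowest located minimum at ωB97M-V/def2-TZVP//B3LYP-D3(BJ)/def2-SVP in the gas phase. Then free energy, treated as harmonic. Here the step has a 14.0 kcal/mol barrier in free energy (harmonic, 1 atm) above the reactant at its lowest located minimum at ωB97M-V/def2-TZVP//B3LYP-D3(BJ)/def2-SVP in the gas phase.

The low modes need their own treatment. After Grimme, each vibration's entropy lies between that of a harmonic oscillator and that of a free rotor, the softer the vibration the closer to the rotor, while zero-point energy and enthalpy stay harmonic. With that treatment I note a 14.0 kcal/mol barrier in free energy (low modes after Grimme, 1 atm) above the reactant at its lowest located minimum at ωB97M-V/def2-TZVP//B3LYP-D3(BJ)/def2-SVP in the gas phase. The standard state is the last switch. Once it is changed, I have a 14.0 kcal/mol barrier in free energy (low modes after Grimme, 1 M) above the reactant at its lowest located minimum at ωB97M-V/def2-TZVP//B3LYP-D3(BJ)/def2-SVP in the gas phase.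

Now the zero of the count. This is one molecule, and so far the reactant at its lowest located minimum has served as zero. The minimum at the reactant end of the path is a starting point of its own. The saddle point has a 13.5 kcal/mol barrier in electronic energy above the minimum at the reactant end of the path at ωB97M-V/def2-TZVP//B3LYP-D3(BJ)/def2-SVP in the gas phase.

One question remains: where does the step lead? The calculation reports a reaction energy of 6.6 kcal/mol in electronic energy between the minima at the two ends of the path at B3LYP-D3(BJ)/def2-SVP in the gas phase. The step has a reaction energy of 4.5 kcal/mol in electronic energy between the minima at the two ends of the path at ωB97M-V/def2-TZVP//B3LYP-D3(BJ)/def2-SVP in the gas phase.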